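Question: which bonds change in this step, between which atoms, and what does its barrier say about a further step of its class? The reactant `C/[C:7](=[N:5]\c1ccc(Cl)cc1)[O:2][c:1]1ccccc1` carries a phenyl group on O2, a para-chlorophenyl group on N5 and a methyl group on C7, and the product is `C[C:7]([N:5](c1ccc(Cl)cc1)[c:1]1ccccc1)=[O:2]`. The step drawn here, read from left to right, is a Chapman rearrangement. The reactant is an imidate: C7 is double-bonded to N5 and single-bonded to O2, and O2 is joined to C1, a ring carbon of the phenyl group. In the reactant the four atoms form a chain, C1, O2, C7, N5, with C1 and N5 at its two ends. The ring neighbours of C1 carry hydrogen alone. The chlorine stands para to the ring carbon bonded to N5. The product is an amide: C7 is double-bonded to O2 and single-bonded to N5, and N5 has three carbon neighbours, C7, C1 and the ring carbon of the para-chlorophenyl group. C1 passes from O2 to N5: C1-N5 forms and C1-O2 breaks. O2-C7 rises to a double bond, and C7-N5 drops to a single bond. Reactant and product are isomers, and the step as drawn is the change of one molecule into one molecule. A barrier is counted from the reactant at its lowest located minimum; every structure stays as optimised in the gas phase; a solvent model changes the energy alone; barriers are told in electronic energy, at B3LYP-D3(BJ)/def2-SVP. In the gas phase this step's barrier is 42.0 kcal/mol; in a conductor-like polarizable continuum model of acetonitrile it is 40.7 kcal/mol: the change of medium shifts the barrier by -1.3 kcal/mol. Across the 151 steps counted in this class, the shift of the barrier has -2.1 kcal/mol as its median and -3.5 kcal/mol to -1.1 kcal/mol as the span of eight in ten; this step belongs to those counted and lies within that span. When a further step of the class is taken up, take 2.1 kcal/mol off the value in the gas phase, and the result estimates that step's barrier in the conductor-like model of acetonitrile; the margin that goes with the estimate is 1.4 kcal/mol (so far does the span reach from its median); the margin speaks of the shift alone and leaves open whether the continuum model is right; the margin of this class is larger than half of its median shift (1.4 kcal/mol against 2.1 kcal/mol): in eight of ten counted steps the barrier shifts the same way, by -3.5 kcal/mol at one end and -1.1 kcal/mol at the other. On the present step 42.0 kcal/mol less 2.1 kcal/mol comes out at 39.9 kcal/mol, and the calculation in the conductor-like model of acetonitrile has 40.7 kcal/mol, and that leaves 0.8 kcal/mol, inside the margin; had nothing been taken off, 1.3 kcal/mol would lie between the two.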